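Made and broken in `C[CH:1](C[C:8](C#N)=[O:5])[CH2:2][OH:9]>>C[CH:1]1C[C:8]1(C#N)[OH:5].[O:9]=[CH2:2]`: C1-C8 and O5-H9 form, C1-C2 and O9-H9 break. A class here gathers steps in which the same bonds change; in this step a carbon-carbon bond forms, a hydrogen-oxygen bond forms, a carbon-carbon bond breaks, a hydrogen-oxygen bond breaks, a carbon-oxygen single bond becomes a double bond and a carbon-oxygen double bond becomes a single bond; its fellow members are steps that start from one molecule, from two public data sets, recomputed here. The sorting looks at the changing bonds and at which of them share an atom, at nothing beyond in the molecule; the members hold up to 10 non-hydrogen atoms.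

Start from the one reactant, `C[CH:1]([CH2:2][OH:9])C[C:8](=[O:5])C#N`, an open chain with a ketone at one end and a primary alcohol at the other. C8 is the ketone carbon: it carries O5 through a double bond, a cyano group, and a methylene that links it to C1. C1 is a methine carbon with a methyl group, that same methylene, and C2. C2 is a methylene carbon bearing the hydroxyl oxygen O9, and H9 is on O9. C1 and C8 have one methylene between them, so C1-C8 closes a three-membered ring. C2-O9 rises to a double bond and C8-O5 drops to a single bond. At the saddle point the reacting atoms form a ring of six atoms. Two products come out, and all three species are neutral as drawn. `C[CH:1]1C[C:8]1([OH:5])C#N` is a cyclopropane whose C8 bears the cyano group and the new hydroxyl group, O5 with the former H9, and whose C1 bears the methyl group. `[CH2:2]=[O:9]` is formaldehyde, built from C2 and O9.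

Both barriers are electronic energies in the gas phase, counted from the minimum at the reactant end of the path, on geometries from B3LYP-D3(BJ)/def2-SVP. The barrier of this step: 60.4 kcal/mol at M06-2X/def2-TZVP; 63.4 kcal/mol at ωB97M-V/def2-TZVP; the move, +3.0 kcal/mol. Eight of ten of the 178 steps of its class computed alike show a move between -0.5 kcal/mol and +2.2 kcal/mol, with a median of +0.4 kcal/mol: this step lies over the upper end of that span. In the median the class hardly moves, by +0.4 kcal/mol: what matters is the allowance; what carries over to a next step computed alike is the barrier at M06-2X/def2-TZVP plus the class's median, with an allowance of 1.8 kcal/mol, as an estimate of the barrier at ωB97M-V/def2-TZVP: in the class itself that held for eight of ten or more of the steps. With nothing added this step's barriers at M06-2X/def2-TZVP and at ωB97M-V/def2-TZVP lie 3.0 kcal/mol apart; the sum with the median, 60.8 kcal/mol, is 2.6 kcal/mol off, outside the allowance. This step is one of the 178 steps counted.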